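What lay open to the forecaster were the two structures, the list of bonds that change and the question asked; what lay hidden was every number of the calculation. Partner A is `O=[CH:8][CH2:2]O`, which bears C2 and C8, and partner B is `C=[C:7]=[CH:6]C`, which bears C6 and C7. In partner A a single bond joins C2, which carries the hydroxyl group, to C8, the formyl carbon. In partner B, C7 is the central allene carbon and C6 is the neighbouring carbon that carries the methyl group. Across the reaction C2-C8 breaks, C2-C7 forms and C8-C6 forms, and C6-C7 drops to a single bond. No hydrogen moves, and the double bond from C7 to the methylene end remains in the product. That product has the hydroxymethyl group on C7 and the formyl group on C6, next to the methyl group. The carbons C2, C8, C6 and C7 form a ring of four atoms at the transition state.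

The forecaster reasoned that orbital symmetry would oppose a four-centre exchange of this kind. It thought that the bond between C2 and C8 would be strong and non-polar, with no hydrogen shift or lone pair to ease its cleavage. The formyl group should accept some negative charge as that bond stretched, and the hydroxyl group should support positive character at C2. The forecaster argued that C7 would be the natural site of attack for C2. The forecaster concluded that such help would be too weak to overcome the poor overlap in a four-membered array of carbons. It guessed a value for the barrier to match. At the transition state the old bond should be stretched past a single bond, and both new bonds should be partly formed. The forecaster assumed that breaking and making would be balanced, and it pictured a central transition state. It guessed one distance for C2-C7 and one for C2-C8.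

Along the path the bonds change in one stage, and the transition state carries a single imaginary frequency of 817i cm-1. The distances can be taken in turn, beginning with the bond that must break. It starts from C2-C8 measuring 1.52 Å at the reactant end of the path. The optimised structure then has C2-C8 measuring 1.92 Å at the transition state. The forecast of 2.05 Å for C2-C8 is 0.13 Å longer than the calculated value and counts as a hit.

Next is the contact between the partners at C2. The same geometry has C2-C7 measuring 2.44 Å. The forecast of 2.20 Å for C2-C7 is 0.24 Å shorter than the calculated value. The path ends with C2-C7 measuring 1.52 Å at the product end of the path.

The second contact between the partners joins C8 to C6. Its distance appears as C8-C6 measuring 1.68 Å at the transition state, and the path ends with C8-C6 measuring 1.53 Å at the product end of the path.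

Charges are IAO charges and bond orders are Wiberg bond orders in the IAO basis, at B3LYP-D3(BJ)/def2-SVP. How far has each bond changed at this point of the path? The transition state has C2-C7 with a bond order of 0.20 at the transition state, C8-C6 with a bond order of 0.70 and C2-C8 with a bond order of 0.56. Beside them stands C6-C7 with a bond order of 1.21. C8-C6 stands at 72% of its change in bond order, and C2-C7 stands at 20% of its change in bond order. C2-C8 stands at 43% of its change in bond order. On average the three forming and breaking bonds stand at 45% of their change in bond order, and the structure has a synchronicity of 0.69 at the transition state. The blind forecast that the transition state would be central holds: the saddle point is central. At the transition state, C8-C6 is further along than C2-C7, and along the path C2-C7 lags behind C8-C6. Of the breaking bond and the bond at C6, at the transition state, C2-C8 is less advanced than C8-C6.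

What moves in the imaginary mode? Of the stretching of the three forming and breaking bonds in the imaginary mode, C2-C8 makes up 56%. Of the stretching of the three forming and breaking bonds in the imaginary mode, C8-C6 makes up 32%. Of the stretching of the three forming and breaking bonds in the imaginary mode, C2-C7 makes up 11%.

The charge held by each partner comes next. Partner A has taken up 0.25 e of charge at the transition state, and partner B has given up 0.25 e of charge at the transition state. At the central allene carbon the path runs from 0.01 e on C7 at the reactant end of the path to 0.14 e on C7 at the transition state.

The energies remain. Energies are given in electronic energy at ωB97M-V/def2-TZVP//B3LYP-D3(BJ)/def2-SVP in the gas phase, unless something else is named, and a barrier is counted from the complex of the two partners. The step closes with a -33.0 kcal/mol reaction energy in electronic energy between the minima at the two ends of the path at ωB97M-V/def2-TZVP//B3LYP-D3(BJ)/def2-SVP in the gas phase. The climb to the transition state comes out as a barrier in electronic energy above the complex of the two partners at ωB97M-V/def2-TZVP//B3LYP-D3(BJ)/def2-SVP in the gas phase that comes to 73.0 kcal/mol. The blind forecast of 68.0 kcal/mol for the barrier in electronic energy above the complex of the two partners at ωB97M-V/def2-TZVP//B3LYP-D3(BJ)/def2-SVP in the gas phase lies 5.0 kcal/mol under the calculated value.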